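In `N#C[C:10]1=[C:3](C#N)[C@:2]2(c3cccc(F)c3)[CH:6]=[CH:7][C@H:9]1[CH2:1][CH2:11]2>>N#C[c:10]1[c:3](C#N)[c:2](-c2cccc(F)c2)[cH:6][cH:7][cH:9]1.[CH2:1]=[CH2:11]`, two bonds have to be broken, C2-C11 and C9-C1, and no bond has to be made between atoms that stand apart in the reactant. As drawn, from left to right, this step is a retro-Diels-Alder loss of an alkene from a bicyclooctadiene to an arene. The reactant `N#C[C:10]1=[C:3](C#N)[C@:2]2(c3cccc(F)c3)[CH:6]=[CH:7][C@H:9]1[CH2:1][CH2:11]2` is that bicyclooctadiene: C2 and C9 are its two bridgeheads, and three bridges of two carbons run between them, C3 and C10, C6 and C7, and C11 and C1. C3 and C10 are joined by a double bond and each carries a cyano group, while C6 and C7 are joined by a double bond and each carries a hydrogen. C11 and C1 are methylene carbons joined by a single bond. In the alkene `[CH2:1]=[CH2:11]`, C1-C11 rises to a double bond. At the bridgeheads, C2 carries a phenyl group with a fluorine at a meta position, and C9 carries a hydrogen. The carbons C2, C3, C10, C9, C7 and C6 make up a six-membered ring of the reactant, and this ring is the benzene ring of the arene `N#C[c:10]1[cH:9][cH:7][cH:6][c:2](-c2cccc(F)c2)[c:3]1C#N`. The drawn double bonds C3-C10 and C7-C6 become ring bonds of that arene, as do C2-C3, C2-C6, C10-C9 and C9-C7, which are drawn single in the reactant. C2 has four carbon neighbours in the reactant and three in the arene; C9 has three carbon neighbours and a hydrogen in the reactant, two carbon neighbours and a hydrogen in the arene. Each barrier stands above the reactant at its lowest located minimum; the level is B3LYP-D3(BJ)/def2-SVP throughout, and the kind of energy is electronic; the structures are the gas-phase ones throughout, and a solvent model is laid on them in single-point calculations. The barrier of this step is 28.4 kcal/mol in the gas phase, 27.9 kcal/mol in a conductor-like polarizable continuum model of toluene: the change of medium shifts the barrier by -0.5 kcal/mol. In the class as counted, 158 steps, a median shift of -0.4 kcal/mol is found, and a span of -0.6 kcal/mol to -0.1 kcal/mol for eight of ten; this step is one of the counted; it lies within that span. For a further step that belongs to this class, the barrier in the conductor-like model of toluene is estimated as the one in the gas phase less 0.4 kcal/mol; the margin on that is 0.3 kcal/mol, the farthest that the span runs from its median; the margin takes up the spread of the shift: how near a continuum model comes to a real solvent is another matter; at 0.3 kcal/mol the margin is over half of the median's 0.4 kcal/mol: the rule says which way the barrier shifts rather than how far. Worked through for this step, 28.4 kcal/mol less 0.4 kcal/mol equals 28.0 kcal/mol; computed in the conductor-like model of toluene, the barrier is 27.9 kcal/mol, and that leaves 0.1 kcal/mol, inside the margin; with nothing taken off the gap would be 0.5 kcal/mol.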